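`FC(F)(F)[C:5]#[N+:1][O-:9].c1coc([C:8]#[N:2])n1`

One change between the two reactions: the group on C5. It is trifluoromethyl in `[O-][N+]#CC(F)(F)F` and vinyl in `C=CC#[N+][O-]`; the partner `N#Cc1ncco1` is identical in both. As drawn, the trifluoromethyl reaction is `FC(F)(F)[C:5]#[N+:1][O-:9].c1coc([C:8]#[N:2])n1>>FC(F)(F)[c:5]1[n:1][o:9][c:8](-c2ncco2)[n:2]1` and the vinyl reaction is `C=C[C:5]#[N+:1][O-:9].c1coc([C:8]#[N:2])n1>>C=C[c:5]1[n:1][o:9][c:8](-c2ncco2)[n:2]1`.

Reading the drawings: C5, N1 and O9 make a chain, with a triple bond C5-N1, a plus on N1 and a minus on O9. The partner brings the triple bond C8-N2, and its own ring stays attached to C8 on both sides of the arrow. C5-N2 forms and O9-C8 forms, so the two ends of the chain close onto the two atoms of the partner's triple bond, and the reacting atoms form a ring of five atoms. The formal charges are gone in the product. The varied group sits directly on C5, an atom that gains a bond. O9 lies two bonds away from C5 along the chain.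

What does the change at C5 do to the barrier? Does the new bond at C5 respond, the new bond at O9, or both? What happens to the charges on the reacting atoms, and where does each reaction end?

Conventions, for later me: energies are given in electronic energy at ωB97M-V/def2-TZVP//B3LYP-D3(BJ)/def2-SVP in the gas phase, unless something else is named, and a barrier is counted from the separated molecules. Going from the vinyl member to the trifluoromethyl member raises the barrier in electronic energy above the separated molecules at ωB97M-V/def2-TZVP//B3LYP-D3(BJ)/def2-SVP in the gas phase by 2.4 kcal/mol, from 12.3 kcal/mol to 14.7 kcal/mol. For comparison, the barrier in electronic energy above the separated molecules at B3LYP-D3(BJ)/def2-SVP in the gas phase for the trifluoromethyl member, 11.0 kcal/mol, is higher than that for the vinyl member, 9.1 kcal/mol.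

Now the two transition states, one bond at a time. Another convention to keep in mind: the bond orders are of Wiberg's kind, in the IAO basis and the charges are IAO charges, at B3LYP-D3(BJ)/def2-SVP. The transition state is early in both members.

The group stands on C5. The next bond to ask about is C5-N2: how long is it in each member? C5-N2 at the transition state of the trifluoromethyl member, 1.95 Å, is shorter than that bond at the transition state of the vinyl member, 2.05 Å. Then the new bond at the other end of the chain, with the same question. O9-C8 at the transition state of the vinyl member, 2.22 Å, is shorter than that bond at the transition state of the trifluoromethyl member, 2.45 Å.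

Now the charges, starting with the atoms of the new bond at the group's end of the chain. On C5, the charge on C5 at the transition state of the trifluoromethyl member, 0.03 e, is more negative than that at the transition state of the vinyl member, 0.13 e. On N2, the charge on N2 at the transition state of the trifluoromethyl member, -0.18 e, is more positive than that at the transition state of the vinyl member, -0.23 e. At the other new bond, the two members are about the same in the charge on O9 and the charge on C8, all at the transition state.

Both reactions end in a new ring of five atoms carrying the group on C5, and in the calculation the reaction energy in electronic energy between the separate, relaxed molecules of the two sides at ωB97M-V/def2-TZVP//B3LYP-D3(BJ)/def2-SVP in the gas phase for the vinyl member, -62.5 kcal/mol, is higher than that for the trifluoromethyl member, -65.0 kcal/mol.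

Which distance at the transition state goes with the lower barrier in this pair?

In this pair the lower barrier in electronic energy above the separated molecules at ωB97M-V/def2-TZVP//B3LYP-D3(BJ)/def2-SVP in the gas phase goes with the shorter O9-C8 distance at the transition state.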